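`C[C:3]1(C)[C:1](=O)[O:9][C@@H:2]1c1ccoc1>>C[C:3](C)=[CH:2]c1ccoc1.O=[C:1]=[O:9]`

`COC(OC)[C@H:2]1[O:9][C:1](=O)[C:3]1(C)C>>COC(OC)[CH:2]=[C:3](C)C.O=[C:1]=[O:9]`

The two reactions drawn here belong to one class: read from left to right, each is a loss of carbon dioxide from a beta-lactone ([2+2] cycloreversion to an alkene).

One change between the two structures: the group on C2, a 3-furyl ring in the 3-furyl member and a dimethoxymethyl group in the dimethoxymethyl member. Each reactant is a beta-lactone, a four-membered ring of three carbons and one oxygen. Labels, for later me: C1 is the carbonyl carbon, O9 the ring oxygen, C2 the carbon with the varied group and one hydrogen, C3 the carbon with two methyl groups. C1 is bonded to O9 and C3; C2 is bonded to O9 and C3. Both reactions run the same way as drawn. C3-C1 breaks and C2-O9 breaks. No new pair of atoms gets bonded. C3-C2 rises to a double bond, and O9-C1 rises to a double bond. The varied group sits directly on a reacting atom: C2 loses its bond to O9 and keeps the group. In the 3-furyl member, that group is a five-membered ring with one oxygen, attached through a ring carbon. In the dimethoxymethyl member, it is one carbon with two methoxy groups and a hydrogen. Products: carbon dioxide, built from C1, O9 and the carbonyl oxygen, plus an alkene with C2 and C3 as its double-bonded carbons, the two methyl groups on C3 and the varied group on C2.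

The zero of both barriers is the reactant at its lowest located minimum; the barriers are given in electronic energy, in the gas phase; no structure is optimised anew for either level: the geometries are those of B3LYP-D3(BJ)/def2-SVP; a gap is called only where it is larger than 1.0 kcal/mol.

At B3LYP/def2-SVP, the 3-furyl member has a barrier of 33.4 kcal/mol and the dimethoxymethyl member one of 41.9 kcal/mol: the 3-furyl member has the lower barrier, by 8.5 kcal/mol.

For the 3-furyl member the barrier at B3LYP-D3(BJ)/def2-SVP is 32.6 kcal/mol, for the dimethoxymethyl member it is 40.3 kcal/mol: the 3-furyl member has the lower barrier, by 7.7 kcal/mol.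

Between B3LYP/def2-SVP and B3LYP-D3(BJ)/def2-SVP the two barriers move by -0.8 kcal/mol (the 3-furyl member) and -1.6 kcal/mol (the dimethoxymethyl member); the dimethoxymethyl member's barrier less the 3-furyl member's makes a gap of +8.5 kcal/mol before the change and of +7.7 kcal/mol after, a move of 0.8 kcal/mol.

With 196 pairs of 106 reactions of this class counted, barriers move by 0.7 kcal/mol in the median, gaps by 0.2 kcal/mol, each taken without its sign; in eight of ten pairs the gap moves by 0.4 kcal/mol at most; of the 147 pairs whose gap is called at B3LYP/def2-SVP, the order at B3LYP-D3(BJ)/def2-SVP is the same in 144, the reverse in none and too close to call in 3; the count takes in this pair too.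

When a further pair of the class is taken up, what the gap is at B3LYP/def2-SVP serves as the estimate at B3LYP-D3(BJ)/def2-SVP, and eight of ten stay within 0.4 kcal/mol of that; a single barrier is another matter: its median move, 0.7 kcal/mol, is at least twice the gap's, 0.2 kcal/mol; how true either level is lies outside these numbers.

This pair's own move of the gap, 0.8 kcal/mol, lies beyond the 0.4 kcal/mol that covers eight cases of ten; the 3-furyl member has the lower barrier at B3LYP/def2-SVP and at B3LYP-D3(BJ)/def2-SVP alike: the order holds.

How often such an estimate holds was counted on some computed cases of the class; for further cases it may hold less often.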